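Drawn structures first: `C(#CC)C#CCCCC/[CH:9]=[CH:5]/C(NC[C@@H](CC)C)=O.[CH:4]1=[CH:6]C[CH:2]=[CH:3]1>>[C@@H:9]1([C@@H:6]2C[C@@H:2]([CH:3]=[CH:4]2)[C@@H:5]1C(=O)NC[C@@H](CC)C)CCCCC#CC#CC`. In the substrate, C9 and C5 are the two alkene carbons. C5 carries the amide carbonyl, and the amide nitrogen carries a branched alkyl group. C9 carries the long chain with the diyne in it. In the cyclopentadiene, C6-C4 and C3-C2 are the double bonds, C4-C3 is the single bond between them, and a methylene carbon links C6 to C2.

Reading across the arrow: C9-C6 is a new bond and C5-C2 is a new bond. C9-C5 becomes single, C6-C4 falls to a single bond, C3-C2 becomes a single bond, and C4-C3 becomes double. In the product that methylene carbon bridges C2 and C6. As drawn, the step is a Diels-Alder reaction.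

Now a forecast from the structures. The forecaster had the structures, the changing bonds, the method and what was asked, and no number. The forecaster judged the amide carbonyl on C5 a weak acceptor because nitrogen would donate electron density into it. The carbonyl should lower the barrier relative to a plain alkene. The chain on C9 should raise the barrier through hindrance and some electron donation. The diyne should have almost no electronic effect. The flexible chains might offer slight stabilisation in the gas phase. The forecaster pictured the cyclopentadiene as a reactive, pre-organised diene, and it expected this to keep the barrier down.

For the geometry, the forecaster reasoned that the carbonyl would polarise the alkene. C9 should then carry the larger acceptor orbital coefficient and bond to the diene ahead of C5. The alkyl substituent on C9 should partly offset this, and the amide was thought to be only a weak polariser. The forecaster concluded that the two new bonds would differ mildly in length, with C9-C6 the shorter.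

On to the calculation. Behind both energies and geometries stands OrbMol v2 (a neural network potential). The potential approximates ωB97M-V with def2-TZVPD. A small network trained on similar steps at the potential's target DFT level corrected both geometries and energies. Counting starts at the separate molecules, in gas-phase electronic energy.

How high is the step? The computation yields a barrier that comes to 15.4 kcal/mol. The blind guess of 15.0 kcal/mol for the barrier turned out 0.4 kcal/mol too low. A single starting conformer stands behind the barrier.

For the step as a whole, the two sides stand at a reaction energy that comes to -29.2 kcal/mol between the separate, relaxed molecules of the two sides.

Next, the saddle point itself. GFN2-xTB yielded the Wiberg bond orders and the charges. For the new bonds the saddle point has C9-C6 with a bond order of 0.34 in the transition state and C5-C2 with a bond order of 0.30. The bonds drawn double in the reactants appear as C9-C5 with a bond order of 1.49, C6-C4 with a bond order of 1.47 and C3-C2 with a bond order of 1.49. The middle bond of the cyclopentadiene appears as C4-C3 with a bond order of 1.39.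

Then the distances, with the product as reference. The product has C9-C6 measuring 1.56 Å at the path's product end and a C5-C2 distance of 1.56 Å at the end of the path. The computed saddle point shows C9-C6 of length 2.18 Å. The guess of 2.16 Å for C9-C6 ended up 0.02 Å too short. Its other new bond appears as a C5-C2 distance of 2.22 Å at the saddle point. The guess of 2.29 Å for C5-C2 lay 0.07 Å too long. The carbonyl group on the alkene lies away from the diene (exo), and the other approach is not told here.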